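`COC(=O)C[N+:2](=[CH2:3])[O-:9].C[C:6]#[CH:1]`

Start with the ring of five reacting atoms at the saddle point: N2, C3, C6, C1 and O9. What are these atoms in the drawn structures? Here is the reaction: `COC(=O)C[N+:2](=[CH2:3])[O-:9].C[C:6]#[CH:1]>>COC(=O)C[N:2]1[CH2:3][C:6](C)=[CH:1][O:9]1`. On the left stands a nitrone, and beside it stands propyne. Three of the five atoms come from the nitrone. C3 is a methylene carbon joined to N2 by a double bond, and N2 carries O9 by a single bond. N2 bears a formal positive charge and O9 a formal negative one. The nitrogen also carries a methylene group linked to the ester group, and that chain takes no part in the bond changes. The other two atoms come from the alkyne. C6 bears the methyl group, C1 bears the hydrogen, and a triple bond joins them.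

Which end of the alkyne meets which end of the nitrone? Read the product. C3 is bonded to C6, the carbon with the methyl group, and O9 is bonded to C1, the carbon with the hydrogen. So C3-C6 forms and O9-C1 forms: two new bonds in the same step.

What happens to the old bonds? C3-N2 drops to a single bond, which leaves C3 as a methylene carbon between N2 and C6. C6-C1 drops to a double bond, and the methyl group stays on C6. C1 keeps its hydrogen and has O9 as a new neighbour. In the product as drawn, N2 and O9 stay bonded to each other, a ring is closed, and neither atom bears a formal charge.

You have the bonds, so how high is the barrier to making them?

No structure was relaxed in a solvent: each number there rests on single points at the gas-phase geometries and is set against the gas phase; energies are electronic, at B3LYP-D3(BJ)/def2-SVP, the barrier counted from the complex of the two partners; 0.5 kcal/mol or less counts as about the same. For this step from nitrone and alkyne to the ring, the calculation finds a barrier of 15.1 kcal/mol in the gas phase. The conductor-like model raises the barrier by 1.3 kcal/mol in acetonitrile and raises it by 0.7 kcal/mol in toluene. SMD raises the barrier by 1.1 kcal/mol in acetonitrile and raises it by 0.5 kcal/mol in toluene: the second counts as about the same as in the gas phase. For each solvent the two continuum models, the conductor-like one and SMD, give barriers within 0.5 kcal/mol of each other. By charge is meant the IAO charge. The labelled atoms are C3, N2 and O9 of the nitrone and C6 and C1 of the alkyne: C3-C6 and O9-C1 form at them, C3-N2 drops to a single bond, and C6-C1 drops to a double bond. The labelled atoms bear 0.26 e less charge, whatever its sign, at the transition state than at the reactant end of the path. In every 100 steps computed alike whose labelled atoms bear over 0.10 e less charge, signs aside, at the transition state, acetonitrile in the conductor-like model lowers the barrier in 31, raises it in 33 and leaves it about the same in 36: this step belongs to the 33 with the higher barrier; in SMD acetonitrile raises this step's barrier.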